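Bonds to make and break in `Cl[C:8]1=[C:6](c2ccccn2)[CH2:5][C:3](=[O:1])[CH2:7]1>>[O+:1]#[C-:3].Cl[C:8](=[CH2:7])[C:6](c1ccccn1)=[CH2:5]`: C7-C3 and C5-C3 break, and the drawing has no bond marked as forming.

The step drawn here, read from left to right, is a cheletropic loss of carbon monoxide from a cyclic ketone to a diene.

The reactant, `[O:1]=[C:3]1[CH2:7][C:8](Cl)=[C:6](c2ccccn2)[CH2:5]1`, is a cyclic ketone whose five-membered ring runs C3, C5, C6, C8, C7 and back to C3. C3 carries the carbonyl oxygen O1 and sits between two methylene carbons, C5 and C7. C6 and C8 are joined by a double bond as drawn. C8 bears the chlorine. C6 bears a pyridine ring, attached through the ring carbon next to the pyridine nitrogen. Of the two products, `[C-:3]#[O+:1]` is carbon monoxide, made of C3 and O1, with C3-O1 drawn as a triple bond, a formal minus charge on C3 and a formal plus charge on O1. The other, `[CH2:7]=[C:8](Cl)[C:6](=[CH2:5])c1ccccn1`, is the diene, an open chain of four carbons in the order C7, C8, C6, C5, with C7 and C5 as its methylene ends. C7-C8 rises to a double bond, and C6-C5 rises to a double bond. C8-C6 drops to a single bond.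

The geometries are those optimised in the gas phase, and a solvent model enters by single-point energies on them; a barrier is counted from the reactant at its lowest located minimum; barriers are told in electronic energy, at B3LYP-D3(BJ)/def2-SVP. From a conductor-like polarizable continuum model of acetonitrile to the SMD (solvation model based on density) continuum model of acetonitrile this step's barrier goes from 58.6 kcal/mol to 60.7 kcal/mol, and the shift is +2.1 kcal/mol. Among the steps counted for the class, 453 in all, the barrier shifts by a median of +1.3 kcal/mol, in eight of ten steps by +1.0 kcal/mol to +2.1 kcal/mol; this step belongs to those counted and lies at the upper edge of that span. As for a further step of this class, to get the barrier in the SMD model of acetonitrile, add 1.3 kcal/mol to the one in the conductor-like model of acetonitrile, plus or minus 0.8 kcal/mol, the farthest that the span runs from its median; such a margin leaves each model's own error aside; with 0.8 kcal/mol of margin on 1.3 kcal/mol, eight cases of ten share the sign of the shift, while its size runs from +1.0 kcal/mol to +2.1 kcal/mol. For the step at hand, 58.6 kcal/mol plus 1.3 kcal/mol gives 59.9 kcal/mol, beside 60.7 kcal/mol computed in the SMD model of acetonitrile; the gap, 0.8 kcal/mol, lies inside the margin; had nothing been added, 2.1 kcal/mol would lie between the two.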